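Two bonds have to be made in `C[c:9]1[n:3][cH:4][cH:1][n:2][n:11]1.CC(=O)O[CH:7]=[CH2:5]>>CC(=O)O[C@@H:7]1[C@H:1]2[CH:4]=[N:3][C@:9](C)([N:11]=[N:2]2)[CH2:5]1`: C9-C5 and C1-C7, and no bond has to break outright. The six-membered ring carries a methyl group on C9, and C1 stands opposite C9 across that ring. On the alkene, C7 bears the ester oxygen and C5 is the methylene end. Once both new bonds exist, the C5-C7 unit bridges C9 and C1. C5-C7 drops to a single bond, as do C9-N11, N2-C1, C9-N3 and C4-C1, while N11-N2 and N3-C4 rise to double bonds. The step drawn here, read from left to right, is a Diels-Alder reaction of an azine with an alkene.

The saddle point and the minima on both sides were optimised at B3LYP-D3(BJ)/def2-SVP, and every other level here is a single point on those structures. How high is the barrier at the level of the geometry? How far does its number differ at the other levels, and what becomes of the reaction energy? For the answers, what follows is electronic energy at B3LYP-D3(BJ)/def2-SVP in the gas phase wherever nothing else is named, with each barrier counted from the separated molecules.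

The calculation places in the path of the two molecules a 16.8 kcal/mol barrier in electronic energy above the separated molecules at B3LYP-D3(BJ)/def2-SVP in the gas phase. The overall step has a reaction energy of -14.3 kcal/mol in electronic energy between the separate, relaxed molecules of the two sides at B3LYP-D3(BJ)/def2-SVP in the gas phase.

The opening single point changes the basis set alone, and there the step shows a 16.3 kcal/mol barrier in electronic energy above the separated molecules at B3LYP-D3(BJ)/6-31G(d)//B3LYP-D3(BJ)/def2-SVP in the gas phase. For the two sides, this single point yields a reaction energy of -15.9 kcal/mol in electronic energy between the separate, relaxed molecules of the two sides at B3LYP-D3(BJ)/6-31G(d)//B3LYP-D3(BJ)/def2-SVP in the gas phase. In electronic energy in the gas phase, the change from B3LYP-D3(BJ)/def2-SVP to B3LYP-D3(BJ)/6-31G(d)//B3LYP-D3(BJ)/def2-SVP moves the barrier, counted from the separated molecules, by 0.5 kcal/mol, which counts as about the same.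

The next three single points share a second functional and differ in basis set. The opening one of these gives a 16.0 kcal/mol barrier in electronic energy above the separated molecules at M06-2X/6-31G(d)//B3LYP-D3(BJ)/def2-SVP in the gas phase, and its energy balance for the step is a reaction energy of -21.3 kcal/mol in electronic energy between the separate, relaxed molecules of the two sides at M06-2X/6-31G(d)//B3LYP-D3(BJ)/def2-SVP in the gas phase. In electronic energy in the gas phase, the change from B3LYP-D3(BJ)/def2-SVP to M06-2X/6-31G(d)//B3LYP-D3(BJ)/def2-SVP moves the barrier, counted from the separated molecules, by 0.8 kcal/mol, which counts as about the same.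

With the next basis set, the calculation arrives at a 17.3 kcal/mol barrier in electronic energy above the separated molecules at M06-2X/6-311+G(d,p)//B3LYP-D3(BJ)/def2-SVP in the gas phase, and the two sides stand at a reaction energy of -19.0 kcal/mol in electronic energy between the separate, relaxed molecules of the two sides at M06-2X/6-311+G(d,p)//B3LYP-D3(BJ)/def2-SVP in the gas phase. In electronic energy in the gas phase, the change from B3LYP-D3(BJ)/def2-SVP to M06-2X/6-311+G(d,p)//B3LYP-D3(BJ)/def2-SVP moves the barrier, counted from the separated molecules, by 0.4 kcal/mol, which counts as about the same.

The remaining member of this group returns a 19.9 kcal/mol barrier in electronic energy above the separated molecules at M06-2X/def2-TZVP//B3LYP-D3(BJ)/def2-SVP in the gas phase, along with a reaction energy of -15.8 kcal/mol in electronic energy between the separate, relaxed molecules of the two sides at M06-2X/def2-TZVP//B3LYP-D3(BJ)/def2-SVP in the gas phase. In electronic energy in the gas phase, the change from B3LYP-D3(BJ)/def2-SVP to M06-2X/def2-TZVP//B3LYP-D3(BJ)/def2-SVP raises the barrier, counted from the separated molecules, by 3.0 kcal/mol.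

A third functional, on the basis set of the geometry, completes the series. This single point has a 13.1 kcal/mol barrier in electronic energy above the separated molecules at PBE0-D3(BJ)/def2-SVP//B3LYP-D3(BJ)/def2-SVP in the gas phase, and for the two sides it gives a reaction energy of -23.3 kcal/mol in electronic energy between the separate, relaxed molecules of the two sides at PBE0-D3(BJ)/def2-SVP//B3LYP-D3(BJ)/def2-SVP in the gas phase. In electronic energy in the gas phase, the change from B3LYP-D3(BJ)/def2-SVP to PBE0-D3(BJ)/def2-SVP//B3LYP-D3(BJ)/def2-SVP lowers the barrier, counted from the separated molecules, by 3.8 kcal/mol.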